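Which bonds change in the step `C[Si:6](C)(C)[O:4]/[CH:7]=[CH:9]\[CH:1]=[N:2]\C(F)(F)F>>C[Si:6](C)(C)[N:2](C(F)(F)F)/[CH:1]=[CH:9]\[CH:7]=[O:4]`, and what is its barrier?

The bond N2-Si6 has to form and the bond O4-Si6 has to break. The step drawn here, read from left to right, is a 1,5-shift of a silyl group from oxygen to nitrogen. The reactant `C[Si:6](C)(C)[O:4]/[CH:7]=[CH:9]\[CH:1]=[N:2]\C(F)(F)F` is an open chain of five heavy atoms, O4, C7, C9, C1 and N2, with the trimethylsilyl group on O4 at one end and the trifluoromethyl group on N2 at the other. Si6 carries three methyl groups and is bonded to O4, which is also bonded to C7. C7 is joined to C9 by a double bond, C9 to C1 by a single bond, and C1 to N2 by a double bond. C7, C9 and C1 each bear one hydrogen. In the product `C[Si:6](C)(C)[N:2](/[CH:1]=[CH:9]\[CH:7]=[O:4])C(F)(F)F`, C1-C9 rises to a double bond, C7-O4 rises to a double bond, N2-C1 drops to a single bond and C9-C7 drops to a single bond. N2 now bears Si6, the trifluoromethyl group and C1, and O4 is a carbonyl oxygen bonded to C7 alone.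

Electronic energies in the gas phase, barriers from the reactant at its lowest located minimum; both levels on geometries from B3LYP-D3(BJ)/def2-SVP. 16.5 kcal/mol at M06-2X/def2-TZVP, 15.4 kcal/mol at ωB97M-V/def2-TZVP: this step's barrier moves by -1.1 kcal/mol between the two. The moves of 38 steps computed alike in its class have the median -1.3 kcal/mol; the middle eight tenths reach from -1.9 kcal/mol to -0.9 kcal/mol: this step lies inside that span. The rule to carry over to a next step of this class computed alike: barrier at M06-2X/def2-TZVP plus the class's median gives the barrier at ωB97M-V/def2-TZVP, within 0.6 kcal/mol for eight of ten or more of the steps counted. With nothing added this step's barriers at M06-2X/def2-TZVP and at ωB97M-V/def2-TZVP lie 1.1 kcal/mol apart; the sum comes to 15.2 kcal/mol with the median, 0.2 kcal/mol away: within the allowance. This step is one of the 38 steps counted.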